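The bonds to be made and broken are read from the labelled atoms of this reaction: `N#C[C:7]1=[C:8](C#N)[C@@:4]2(c3ccc(Br)cc3)[CH:6]=[CH:2][C@@H:11]1[CH2:10][CH2:5]2>>N#C[c:7]1[c:8](C#N)[c:4](-c2ccc(Br)cc2)[cH:6][cH:2][cH:11]1.[CH2:10]=[CH2:5]`. The step drawn here, read from left to right, is a retro-Diels-Alder loss of an alkene from a bicyclooctadiene to an arene. Two bonds have to break, C4-C5 and C11-C10, and no pair of atoms that is unbonded in the reactant becomes bonded in the products.

The reactant has two bridgehead carbons, C4 and C11, both drawn as stereocentres and joined by three bridges of two carbons each. One bridge is the C8-C7 double bond, with C8 attached to C4 and C7 attached to C11, and each of these two carbons carries a cyano group. A second bridge is the C2-C6 double bond, with C6 attached to C4 and C2 attached to C11, and each of these two carbons carries one hydrogen. The remaining bridge is saturated: two methylene groups, C5 on C4 and C10 on C11, joined by a single bond. C4 bears a phenyl ring with bromine at its para position, and C11 bears a hydrogen. The skeleton contains three six-membered rings, and the one made of C4, C8, C7, C11, C2 and C6 holds both double bonds.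

C10-C5 rises to a double bond. C4-C8, C4-C6, C7-C11 and C11-C2, single bonds in the reactant, gain double-bond character. C8-C7 and C2-C6 are drawn as double bonds in the reactant and as ring bonds of the arene in the product.

What is new is a benzene ring of those six carbons, with the bromophenyl group on C4, cyano groups on the adjacent carbons C8 and C7, and a hydrogen on each of C11, C2 and C6, beside a molecule of ethene made of C10 and C5. The drawn stereocentres are gone.

Counted from the reactant at its lowest located minimum; in this class one molecule passes through the saddle point; all at B3LYP-D3(BJ)/def2-SVP, geometries and harmonic frequencies too, as an ideal gas at 298.15 K and 1 atm. From electronic to Gibbs free energy a barrier adds three changes: zero-point energy, thermal enthalpy, and entropy times minus the temperature. A correction of -3.0 kcal/mol leads from 28.2 kcal/mol in electronic energy to 25.2 kcal/mol in free energy. By itself the entropy term is -0.6 kcal/mol: on one molecule's way to the saddle point, translation and nearly all rotation stay as they were. Four in five of 113 counted reactions of the class show a correction from -3.4 kcal/mol to -2.7 kcal/mol, median -3.0 kcal/mol; here it lies inside that range. A margin of 0.4 kcal/mol around the electronic barrier less 3.0 kcal/mol took in at least four in five of these reactions: keep it for a further reaction. For this reaction the median correction gives 25.2 kcal/mol, the computed barrier 25.2 kcal/mol: a gap of 0.0 kcal/mol, inside the margin.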